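On the alkene `C[C:6](C)=[CH:5]OC(F)(F)F`, C5 bears the trifluoromethoxy group and a hydrogen, while C6 bears two methyl groups. The nitrone `CC(=O)/[CH:8]=[N+:7](/C)[O-:9]` carries an acetyl group on C8, and the nitrone `C=C/[CH:8]=[N+:7](/C)[O-:9]` carries a vinyl group on the same atom. In both, N7 holds a methyl group and O9. Nothing else differs between the two members.

The drawing for the acetyl member is `CC(=O)/[CH:8]=[N+:7](/C)[O-:9].C[C:6](C)=[CH:5]OC(F)(F)F>>CC(=O)[C@H:8]1[N:7](C)[O:9][C:6](C)(C)[C@@H:5]1OC(F)(F)F`, and the vinyl member is drawn alike. C8-C5 forms and O9-C6 forms, while C8-N7 and C5-C6 each drop to a single bond. The product holds a five-membered ring. The one change in structure therefore stands directly on an atom that gains a bond, and the alkene partner is untouched.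

What should an acetyl group do there, set against a vinyl group? The forecaster reasoned that the acetyl group would pull the frontier orbital energies of the nitrone down. It expected the alkene to behave as an electron-rich partner. That pairing should give the acetyl member the larger interaction energy at the transition state. The vinyl group was thought to spread the orbitals without lowering them much. The forecaster expected the acetyl member to have the lower barrier, and it guessed a definite size for the gap. Here the level is ωB97M-V/def2-TZVP//B3LYP-D3(BJ)/def2-SVP in the gas phase, energies are told in electronic energy and a barrier is measured from the separated molecules, save where something else is named. The blind forecast that the acetyl member would have the lower barrier holds: the barrier in electronic energy above the separated molecules at ωB97M-V/def2-TZVP//B3LYP-D3(BJ)/def2-SVP in the gas phase for the vinyl member, 15.4 kcal/mol, is higher than that for the acetyl member, 13.9 kcal/mol. On the size of the gap, the blind forecast of 2.5 kcal/mol for the gap by which the acetyl member would lie below the other, both barriers taken in electronic energy above the separated molecules at ωB97M-V/def2-TZVP//B3LYP-D3(BJ)/def2-SVP in the gas phase, came out 1.0 kcal/mol too large, which counts as a hit.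

Side by side, the barrier in electronic energy above the separated molecules at ωB97M-V/def2-TZVP//B3LYP-D3(BJ)/def2-SVP in the gas phase of the vinyl member lies 1.5 kcal/mol above that of the acetyl member.

What do the two transition states look like? In each, the reacting atoms form a ring of five atoms. The acetyl member's is endo and s-trans, with the carbonyl oxygen on the side of its bond to C8 away from C8-N7. The vinyl member's is endo.

The place to start is C8, the atom that carries the change. Charges are IAO charges and bond orders are Wiberg bond orders in the IAO basis, at B3LYP-D3(BJ)/def2-SVP. In these terms, the charge on C8 at the transition state of the acetyl member, -0.09 e, is more negative than that at the transition state of the vinyl member, -0.03 e.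

Then come the two forming bonds, C8-C5 at the changed atom and O9-C6 at the other end of the nitrone. For the vinyl member, C8-C5 and O9-C6 are about equally far along at the transition state of the vinyl member. Across the pair, the two members are about the same in the mean share of their change in bond order that the two forming bonds have made, the charge on O9, the charge on C5, the charge on C6 and the synchronicity, all at the transition state.

Where does the step end? Each member ends in the ring drawn above, with its acetyl or vinyl group on C8. For the whole step, the reaction energy in electronic energy between the separate, relaxed molecules of the two sides at ωB97M-V/def2-TZVP//B3LYP-D3(BJ)/def2-SVP in the gas phase for the vinyl member, -33.6 kcal/mol, is higher than that for the acetyl member, -34.7 kcal/mol.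

A last look goes to the barriers at the level that supplied the geometries. The barrier in electronic energy above the separated molecules at B3LYP-D3(BJ)/def2-SVP in the gas phase for the acetyl member, 9.7 kcal/mol, is lower than that for the vinyl member, 11.4 kcal/mol.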